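`O=c1o[cH:2][c:4](C(F)(F)F)[cH:8][cH:7]1.c1ccc([C:6]#[CH:9])nc1>>O=C1O[C@@H:2]2[C:4](C(F)(F)F)=[CH:8][C@H:7]1[CH:9]=[C:6]2c1ccccn1`

`O=c1o[cH:2][c:4](C(F)(F)F)[cH:8][cH:7]1.CC(C)(C)[C:6]#[CH:9]>>CC(C)(C)[C:6]1=[CH:9][C@H:7]2C(=O)O[C@@H:2]1[C:4](C(F)(F)F)=[CH:8]2`

The pair shown is made of two reactions of a single class: from left to right as drawn, a Diels-Alder reaction of a 2-pyrone with an alkyne each time.

The one change between the two reactions is the group on C6: the 2-pyridyl member carries a 2-pyridyl group there, the tert-butyl member a tert-butyl group. On the left-hand side of each reaction stand two molecules. The pyrone is the same in both members: it bears a trifluoromethyl group on C4, and its ring runs from the carbonyl carbon through the ring oxygen to C2, C4, C8 and C7. The other is a terminal alkyne, with C6 and C9 joined by the triple bond and a hydrogen on C9. On the right-hand side of each reaction stands one molecule, a bicyclic lactone with C2 and C7 as its bridgeheads. It has two bonds that the left-hand side lacks, C7-C9 and C2-C6. No link between two atoms is gone. C7-C8 drops to a single bond. C4-C2 drops to a single bond. C8-C4 rises to a double bond. C9-C6, a triple bond on the left-hand side, is a double bond on the right-hand side. The changed group stands directly on an atom whose bonds change: on the left-hand side C6 is an alkyne carbon, and on the right-hand side C6 is a ring carbon bonded to C2 and doubly bonded to C9. In the 2-pyridyl group, the carbon attached to C6 has the ring nitrogen next to it. In the tert-butyl group, the carbon attached to C6 bears three methyl groups.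

Lower means further towards the negative; at 1.0 kcal/mol or less apart, two reaction energies are too close to call; right-hand side less left-hand side, taken between the separate, relaxed molecules of the two sides: that is either member's reaction energy; the structures of reactants and products were optimised once, in the gas phase, and both media use them; the reaction energies compared are electronic ones, from the single level B3LYP-D3(BJ)/def2-SVP.

In the gas phase the 2-pyridyl member shows a reaction energy of -43.5 kcal/mol, the tert-butyl member one of -40.3 kcal/mol; the 2-pyridyl member's reaction energy is the lower of the two, by 3.2 kcal/mol.

In a conductor-like polarizable continuum model of acetonitrile, -41.1 kcal/mol is computed as the reaction energy of the 2-pyridyl member, -38.8 kcal/mol as that of the tert-butyl member; the 2-pyridyl member's reaction energy is the lower of the two, by 2.3 kcal/mol.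

On paper, the tert-butyl member's reaction forwards and the 2-pyridyl member's backwards add up to an exchange, whose energy is the tert-butyl member's reaction energy less the 2-pyridyl member's.

The shifts from the gas phase to the conductor-like model of acetonitrile are +2.4 kcal/mol (the 2-pyridyl member) and +1.5 kcal/mol (the tert-butyl member); with its sign, the difference is +3.2 kcal/mol before and +2.3 kcal/mol after the change, 0.9 kcal/mol apart.

For this class the count runs over 533 pairs, which draw on 315 reactions: the median sizes are 2.0 kcal/mol for the shift of a reaction energy and 0.5 kcal/mol for the change of a difference; in eight pairs out of ten the change stays at 0.9 kcal/mol or less; a lower member can be named in the gas phase in 414 pairs: in the conductor-like model of acetonitrile the same member is lower in 383, the other in none, and the call is too close in 31; this pair is part of that count.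

If a further pair from the class is to be judged, take the difference as it stands in the gas phase and use that value in the conductor-like model of acetonitrile: eight pairs out of ten stay within 0.9 kcal/mol; of the 414 ranked pairs the ranking survives in 383; one reaction energy alone shifts by 2.0 kcal/mol in the median, at least double the 0.5 kcal/mol of a difference; the counts compare one setting with the other and give no verdict on the continuum model.

This pair's own difference changes by 0.9 kcal/mol between the two settings, within the rule's 0.9 kcal/mol; the ranking is the same both times: the 2-pyridyl member lies lower in the gas phase and in the conductor-like model of acetonitrile.

How often such an estimate holds was counted on some computed cases of the class; for further cases it may hold less often.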